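Look at what is drawn, `C[N:4]=[N+:9]=[N-:5].CC(C)[C:1](C)=[CH2:8]>>CC(C)[C@:1]1(C)[N:5]=[N:9][N:4](C)[CH2:8]1`, and start with the groups. On the azide, a methyl group sits on N4, N9 stands in the middle and N5 at the end carries no group. On the alkene, C1 bears a methyl and an isopropyl group, while C8 is a bare methylene end. What must change? Two bonds form, N4-C8 and N5-C1. C8-C1 drops to a single bond, and N4-N9 drops to a single bond too. The drawn product is a ring of five atoms.

The step drawn here, read from left to right, is a 1,3-dipolar cycloaddition of an azide to an alkene.

How high should the climb be? The forecaster reasoned that the methyl and isopropyl groups on C1 would raise the barrier by hindering the new bond to N5. It reasoned that an unactivated alkene would be a weak partner, and that the cycloaddition should be slow. And the energy of the whole step? The forecaster reasoned that trading two pi bonds for two sigma bonds would take the step distinctly downhill. It expected the new quaternary centre at C1 to hold back that gain.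

Now you need a reference point for the numbers. Here the level is ωB97M-V/def2-TZVP//B3LYP-D3(BJ)/def2-SVP in the gas phase, energies are told in electronic energy and a barrier is measured from the separated molecules, save where something else is named. The calculation places the saddle point at a barrier of 22.0 kcal/mol in electronic energy above the separated molecules at ωB97M-V/def2-TZVP//B3LYP-D3(BJ)/def2-SVP in the gas phase. The blind forecast of 26.0 kcal/mol for the barrier in electronic energy above the separated molecules at ωB97M-V/def2-TZVP//B3LYP-D3(BJ)/def2-SVP in the gas phase was 4.0 kcal/mol too high.

What happens when you change the kind of energy? Zero-point energy is the vibrational energy that a molecule keeps even in its lowest state. With that term included, the saddle point stands at a barrier of 23.1 kcal/mol in electronic energy with zero-point energy above the separated molecules at ωB97M-V/def2-TZVP//B3LYP-D3(BJ)/def2-SVP in the gas phase. As enthalpy, you have a barrier of 22.4 kcal/mol in enthalpy above the separated molecules at ωB97M-V/def2-TZVP//B3LYP-D3(BJ)/def2-SVP in the gas phase. Free energy comes next, with a barrier of 36.2 kcal/mol in free energy (harmonic, 1 atm) above the separated molecules at ωB97M-V/def2-TZVP//B3LYP-D3(BJ)/def2-SVP in the gas phase. Treating the low modes after Grimme brings a barrier of 36.3 kcal/mol in free energy (low modes after Grimme, 1 atm) above the separated molecules at ωB97M-V/def2-TZVP//B3LYP-D3(BJ)/def2-SVP in the gas phase. Changing the standard state brings a barrier of 34.3 kcal/mol in free energy (harmonic, 1 M) above the separated molecules at ωB97M-V/def2-TZVP//B3LYP-D3(BJ)/def2-SVP in the gas phase, and on the Grimme side it brings a barrier of 34.4 kcal/mol in free energy (low modes after Grimme, 1 M) above the separated molecules at ωB97M-V/def2-TZVP//B3LYP-D3(BJ)/def2-SVP in the gas phase.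

Now keep the geometries and change the level instead. Level after level on the same structures (the saddle point and the minima on both sides, from B3LYP-D3(BJ)/def2-SVP), the barrier in electronic energy above the separated molecules in the gas phase reads 15.7 kcal/mol at B3LYP-D3(BJ)/def2-SVP, 21.9 kcal/mol at B3LYP/6-31G(d), 18.9 kcal/mol at M06-2X/6-31G(d), 24.2 kcal/mol at M06-2X/def2-TZVP and 22.0 kcal/mol at ωB97M-V/def2-TZVP. What does each level do against the geometry's own? For the first comparison, going from B3LYP-D3(BJ)/def2-SVP to B3LYP/6-31G(d)//B3LYP-D3(BJ)/def2-SVP, in electronic energy in the gas phase, raises the barrier, counted from the separated molecules, by 6.2 kcal/mol. Next, going from B3LYP-D3(BJ)/def2-SVP to M06-2X/6-31G(d)//B3LYP-D3(BJ)/def2-SVP, in electronic energy in the gas phase, raises the barrier, counted from the separated molecules, by 3.2 kcal/mol. Finally, going from B3LYP-D3(BJ)/def2-SVP to M06-2X/def2-TZVP//B3LYP-D3(BJ)/def2-SVP, in electronic energy in the gas phase, raises the barrier, counted from the separated molecules, by 8.5 kcal/mol.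

Where does the step lead? The path ends with a reaction energy of -28.6 kcal/mol in electronic energy between the minima at the two ends of the path at ωB97M-V/def2-TZVP//B3LYP-D3(BJ)/def2-SVP in the gas phase. Its companion is a reaction energy of -23.6 kcal/mol in electronic energy between the minima at the two ends of the path at B3LYP-D3(BJ)/def2-SVP in the gas phase. A third figure is a reaction energy of -33.0 kcal/mol in electronic energy between the separate, relaxed molecules of the two sides at ωB97M-V/def2-TZVP//B3LYP-D3(BJ)/def2-SVP in the gas phase. The blind forecast of -20.0 kcal/mol for the reaction energy in electronic energy between the separate, relaxed molecules of the two sides at ωB97M-V/def2-TZVP//B3LYP-D3(BJ)/def2-SVP in the gas phase was 13.0 kcal/mol too high.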